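The drawing to read is `N[N:8](O)[CH2:1][CH:7](N)[OH:4]>>N[N:8](O)[CH:7](N)[CH2:1][OH:4]`, with two carbons, a nitrogen and an oxygen labelled as the reacting atoms.

A carbon-nitrogen bond forms, a carbon-oxygen bond forms, a carbon-nitrogen bond breaks and a carbon-oxygen bond breaks: this step and the other members of its class, steps that start from one molecule, taken from two public data sets and computed anew, share this pattern of bonds. For the class it counts which bonds change and which of them share an atom, nothing else in the molecule; no member has more than 9 non-hydrogen atoms.

Which groups sit on the reacting atoms of the reactant, `N[CH:7]([OH:4])[CH2:1][N:8](N)O`? N8 is a nitrogen with three single bonds: one to an amino group, one to a hydroxyl group and one to the methylene carbon C1. C1 is bonded to C7, a carbon with one hydrogen, an amino group and the hydroxyl oxygen O4. No atom of the molecule carries a formal charge.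

Which bonds change between these atoms? C1-N8 breaks and C7-O4 breaks; C7-N8 forms and C1-O4 forms. The nitrogen and the oxygen exchange their carbons.

What do the reacting atoms form at the saddle point? There C1, N8, C7 and O4 stand in a ring of four atoms, in that sequence.

What is new in the product, `N[CH:7]([CH2:1][OH:4])[N:8](N)O`? C7 now bears N8 beside its amino group and its hydrogen, and C1, a methylene carbon, now bears the hydroxyl oxygen O4.

B3LYP-D3(BJ)/def2-SVP, gas phase, for energies, geometries and harmonic frequencies alike; in this class one molecule passes through the saddle point, and both barriers count from the minimum at the reactant end of the path. A barrier with zero-point energy is the electronic barrier plus the change in the energy that vibrations retain at absolute zero. -4.5 kcal/mol: that is the correction of this step, whose barrier is 83.6 kcal/mol in electronic energy and 79.1 kcal/mol with zero-point energy. -4.0 kcal/mol is the median correction over 104 of the class's steps, and -4.6 kcal/mol to -2.8 kcal/mol holds four in five of them; the step told here lies inside that range. Taking 4.0 kcal/mol off the electronic barrier of each of these steps gave the one with zero-point energy to within 1.2 kcal/mol in at least four cases in five: the margin to keep. For this step the median correction gives 79.6 kcal/mol, the computed barrier 79.1 kcal/mol: a gap of 0.5 kcal/mol, inside the margin.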